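`O=[C:9]=[CH:4]Cl.C1CC([CH:5]=[O:1])C1>>O=[C:9]1[C@H:4](Cl)[C@H:5](C2CCC2)[O:1]1`

`O=[C:9]=[CH:4]Cl.Fc1cc(F)cc([CH:5]=[O:1])c1>>O=[C:9]1[C@@H:4](Cl)[C@@H:5](c2cc(F)cc(F)c2)[O:1]1`

Each of the two reactions drawn here, read from left to right, is a [2+2] cycloaddition of a ketene with a carbonyl compound to a beta-lactone.

The single change between the two structures is the group on C5: a cyclobutyl group in the cyclobutyl member and a 3,5-difluorophenyl group in the 3,5-difluorophenyl member. The ketene partner is chloroketene in both, with C9 double-bonded to its oxygen and to C4, and with C4 carrying one chlorine and one hydrogen. The other partner in each member is an aldehyde, whose carbon C5 carries one hydrogen and the varied group and is double-bonded to O1. In both members two new bonds form: C4-C5 joins the chlorine-bearing carbon of the ketene to the aldehyde carbon, and C9-O1 joins the central carbon of the ketene to the aldehyde oxygen. The drawing has no bond that breaks; C4-C9 drops to a single bond, and C5-O1 drops to a single bond. The varied group stands directly on C5, an atom that gains a bond, and is attached through one of its ring carbons. Each product is a beta-lactone with a four-membered ring. Its ring atoms are C9, C4, C5 and O1, with the carbonyl oxygen on C9, the chlorine on C4 and the varied group on C5.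

The two barriers have the same kind of zero: the separated molecules; all barriers here are electronic energies from one level, B3LYP-D3(BJ)/def2-SVP; gaps of 1.0 kcal/mol or less are left uncalled; the energies in both media rest on the geometries optimised in the gas phase.

The barriers in the gas phase are 12.1 kcal/mol for the cyclobutyl member and 13.1 kcal/mol for the 3,5-difluorophenyl member: the two lie 1.0 kcal/mol apart, too close to call.

In a conductor-like polarizable continuum model of acetonitrile the calculation gives 12.0 kcal/mol for the cyclobutyl member and 13.1 kcal/mol for the 3,5-difluorophenyl member: the cyclobutyl member has the lower barrier, by 1.1 kcal/mol.

The change from the gas phase to the conductor-like model of acetonitrile moves the cyclobutyl member's barrier by -0.1 kcal/mol and the 3,5-difluorophenyl member's by 0.0 kcal/mol; the 3,5-difluorophenyl member's barrier less the cyclobutyl member's makes a gap of +1.0 kcal/mol before the change and of +1.1 kcal/mol after, a move of 0.1 kcal/mol.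

For the 455 pairs counted in this class, which 355 reactions make up, by size, the median move is 0.9 kcal/mol for a barrier and 0.7 kcal/mol for a gap, and eight gaps of ten move by 1.5 kcal/mol or less; of the 332 pairs whose gap is called in the gas phase, the order in the conductor-like model of acetonitrile is the same in 306, the reverse in 5 and too close to call in 21; this pair is among those counted.

When a further pair of the class is taken up, the estimate of the gap in the conductor-like model of acetonitrile is the gap in the gas phase, to within 1.5 kcal/mol in eight cases of ten; a single barrier moves further, though by less than twice as much: 0.9 kcal/mol in the median against 0.7 kcal/mol; what is counted is what the change of medium does to a pair's gap, not the error of the continuum model.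

Here the gap moves by 0.1 kcal/mol, which is within the allowance of 1.5 kcal/mol; the order of the two is too close to call in the gas phase and called in the conductor-like model of acetonitrile, with the cyclobutyl member the lower.

How often such an estimate holds was counted on some computed cases of the class; for further cases it may hold less often.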